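`[Rh+2:5]<-1<-2<-3<-4(<-[c]5([c]4(C)[c]3(C)[c]1([c-]25C)C)C)(<-[n:6]1c(cc(cc1-c1[cH:4]cc(Cl)s1)-c1ccc(o1)Cl)-c1ccc(cc1)Cl)[O:1]C(C(C)(C)C)=[O:3]`

On both sides of this step N6 and O1 stay on the rhodium, and the chlorophenyl and chlorofuran groups stay where they are on the pyridine. Here is the step: `[Rh+2:5]<-1<-2<-3<-4(<-[c]5([c]4(C)[c]3(C)[c]1([c-]25C)C)C)(<-[n:6]1c(cc(cc1-c1[cH:4]cc(Cl)s1)-c1ccc(o1)Cl)-c1ccc(cc1)Cl)[O:1]C(C(C)(C)C)=[O:3]>>[Rh+2:5]<-1<-2<-3<-4<-5(<-[c]6(C)[c]1([c]2(C)[c]4([c-]63C)C)C)([c:4]1c(-c2[n:6]5c(cc(-c3oc(Cl)cc3)c2)-c2ccc(cc2)Cl)sc(Cl)c1)<-[O:1]=C([OH:3])C(C)(C)C`. The drawing shows a metalation of an aromatic carbon by rhodium, with the proton passed to a bound carboxylate. At the start Rh5 carries pentamethylcyclopentadienyl and pivalate. It is not drawn, but at the start C4 is in contact with Rh5. In the drawing Rh5-C4 and H4-O3 form while C4-H4 breaks. H4 sits on C4 of the thiophene, and that ring hangs from the pyridine beside N6. The start is the form with one arm of the carboxylate free, and the cost of reaching it from the chelate is not counted. OrbMol v2 (a neural network potential) provided both geometries and energies.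

The forecaster had the kind of step, the drawing and a short note on the start, and no number, and it reasoned that with C4 already touching Rh5, part of the cost of bringing the ring to the metal had been paid, while O3 already lay near H4, making this a short concerted proton transfer rather than a full approach and cleavage. It took pivalate for a fairly strong internal base, stronger than acetate because its bulky alkyl group pushed in electrons, and it took the cationic rhodium for an electrophilic centre, softened a little by the electron-rich ring. It counted the chlorine and sulfur of the thiophene as making H4 somewhat more acidic, which helped. Against that it set the strain of twisting the thiophene into plane with the pyridine to form the metallacycle, along with the crowding from the aryl group flanking N6, and it settled on a modest barrier. For the end of the step it weighed a carboxylate-to-metal bond traded for a strong metal-aryl bond, with the neutral acid still held through O1 and the charge well spread in the gas phase, and it judged the step slightly downhill. It pictured a fairly central saddle point with metal-carbon bonding well advanced and the bond to H4 well stretched.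

Now the energies. OrbMol v2 imitates ωB97M-V/def2-TZVPD; a small network trained at this level on like steps corrected the electronic energies. The whole holds a single positive charge, and the counterion was left out. Gas-phase electronic energy is meant, counted from the starting minimum. The calculation gives a climb of 12.4 kcal/mol to the saddle point. The path began from one initial conformer. On the barrier the forecaster said 9.0 kcal/mol, which is 3.4 kcal/mol too low. The step ends 2.5 kcal/mol below its start. The profile also holds an activation barrier of 14.9 kcal/mol for the way back. On the end minus the start the forecaster named -3.0 kcal/mol, which is 0.5 kcal/mol too low. Zero-point energy is left out of the electronic energies, while a hydrogen moves in this step.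

Follow H4 first. C4-H4 runs from 1.08 Å at the outset to 1.31 Å at the top. For C4-H4 in the transition state the guess stood at 1.34 Å, 0.03 Å too long. Then follow the metal and its new carbon. Rh5-C4 runs from 2.57 Å through 2.23 Å at the top to 2.03 Å. The forecast of 2.16 Å for Rh5-C4 at the saddle point came out 0.07 Å too short. Last comes the oxygen that takes the proton. H4-O3 runs from 1.31 Å at the top to 0.98 Å at the finish. The angle C4-H4-O3 measures 168° at the top. The contacts around the metal complete the picture. Rh5-O1 comes to 2.11 Å at the top, against 2.07 Å at the outset and 2.18 Å at the finish. The angle O1-Rh5-C4 is 97° at the top, and the angle N6-Rh5-C4 is 79° at the top and 79° at the finish. Only this step of the cycle was calculated.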